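`CC(=O)O[C:3]([CH:4]=[CH2:9])=[CH2:2].NC(=O)[CH:6]=[CH2:5]`

Six carbons carry all the change here: C2, C3, C4 and C9 of the diene `CC(=O)O[C:3]([CH:4]=[CH2:9])=[CH2:2]` and C5 and C6 of the acrylamide `NC(=O)[CH:6]=[CH2:5]`. At the saddle point these reacting atoms form a ring of six, with the diene s-cis and the approach endo. Reading off the drawn structures, C9-C6 forms and C2-C5 forms. C9-C4 drops to a single bond, C3-C2 drops to a single bond and C6-C5 drops to a single bond. C4-C3 rises to a double bond. The acetoxy group stays on C3 and the amide group stays on C6, and the product is the cyclohexene `CC(=O)OC1=CC[C@H](C(N)=O)CC1`.

The saddle point and the minima on both sides were optimised at B3LYP-D3(BJ)/def2-SVP; the other two levels are single points on those same structures. A chemist who takes a barrier from a paper takes it at some level. How high is the barrier of this step at the level of the geometries? What does the dispersion term do to it? What does the change to the second functional do? And what does the reaction energy come to at each level?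

One convention comes ahead of the energies: what follows is electronic energy at B3LYP-D3(BJ)/def2-SVP in the gas phase wherever nothing else is named, with each barrier counted from the separated molecules.

The shifts come before the barriers. With the dispersion term in view, at B3LYP-D3(BJ)/def2-SVP, in electronic energy, the D3(BJ) dispersion term lowers the barrier, counted from the separated molecules, by 10.6 kcal/mol. Turning to the other level with the same basis set, in electronic energy in the gas phase, the change from B3LYP-D3(BJ)/def2-SVP to PBE0-D3(BJ)/def2-SVP//B3LYP-D3(BJ)/def2-SVP lowers the barrier, counted from the separated molecules, by 1.7 kcal/mol.

Now the barriers themselves. For this cycloaddition, the barrier in electronic energy above the separated molecules in the gas phase, always with the saddle point and the minima on both sides as optimised at B3LYP-D3(BJ)/def2-SVP, comes to 9.4 kcal/mol at B3LYP-D3(BJ)/def2-SVP, 20.0 kcal/mol at B3LYP/def2-SVP and 7.7 kcal/mol at PBE0-D3(BJ)/def2-SVP.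

That leaves the energy of the product against the two starting molecules. The calculation finds a reaction energy in electronic energy between the separate, relaxed molecules of the two sides at B3LYP-D3(BJ)/def2-SVP in the gas phase that comes to -51.4 kcal/mol. The next set of single points yields a reaction energy in electronic energy between the separate, relaxed molecules of the two sides at B3LYP/def2-SVP//B3LYP-D3(BJ)/def2-SVP in the gas phase that comes to -41.8 kcal/mol. The last level in the series has a reaction energy in electronic energy between the separate, relaxed molecules of the two sides at PBE0-D3(BJ)/def2-SVP//B3LYP-D3(BJ)/def2-SVP in the gas phase that comes to -61.6 kcal/mol.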